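How far along its path does the saddle point of this step lie, and does that go with the other steps of its class?

Let us begin at the reactant end of the path, with both molecules as drawn: `C[CH:7]=[N+:3]=[N-:4].CC(=O)[C:5]1=[CH:8]C(=O)C=CC1=O>>CC(=O)[C@@:5]12C(=O)C=CC(=O)[C@@H:8]1[C@H:7](C)[N:3]=[N:4]2`.

The step drawn here, read from left to right, is a 1,3-dipolar cycloaddition of a diazo compound to an alkene.

Take the diazo compound. `C[CH:7]=[N+:3]=[N-:4]` is diazoethane, a chain of C7, N3 and N4, drawn with a double bond from C7 to N3 and another from N3 to N4. N3 carries the formal positive charge and N4 the formal negative charge. C7, the carbon end of the chain, bears one methyl group and one hydrogen.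

The other molecule, `CC(=O)[C:5]1=[CH:8]C(=O)C=CC1=O`, is a benzoquinone with an acetyl group on its ring. That ring has six carbons, two of which are ring carbonyl carbons, and it holds two carbon-carbon double bonds. The one that reacts is C5-C8. C5 bears the acetyl group and is bonded to one ring carbonyl carbon. C8 bears one hydrogen and is bonded to the other ring carbonyl carbon. The second ring double bond, between the two remaining ring carbons, stands unchanged in the product.

Now read across the arrow. C7 meets C8, and C7-C8 forms. N4 meets C5, and N4-C5 forms as the second new bond. Two bonds form, and none breaks outright. C7-N3 drops to a single bond, and C8-C5 drops to a single bond. N3-N4 is drawn as a double bond on both sides of the arrow, and the formal charges on N3 and N4 are gone from the product.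

The product is `CC(=O)[C@@:5]12C(=O)C=CC(=O)[C@@H:8]1[C@H:7](C)[N:3]=[N:4]2`. It has a new five-membered ring of C5, C8, C7, N3 and N4, and this ring shares C5 and C8 with the six-membered ring. C5 now bears the acetyl group, N4, a ring carbonyl carbon and C8, and it has no hydrogen. C8 keeps its hydrogen and has a ring carbonyl carbon beside it. C7 keeps its methyl group and its hydrogen, and it stands between C8 and N3.

At B3LYP-D3(BJ)/def2-SVP in the gas phase: electronic energies, counted from the complex of the two partners; a bond's progress is the share made of its change in Wiberg bond order between the path's two ends. 5.5 kcal/mol is the barrier, -17.5 kcal/mol the reaction energy. At the saddle point C7-C8 measures 2.10 Å (bond order 0.42) and N4-C5 measures 2.49 Å (bond order 0.18). There the two forming bonds have come 28% of their way on the mean; in its class, 657 steps computed alike, the median is 34% and eight of ten lie between 27% and 39%: this step lies at the lower edge of that span, within a point of its end. Halved at the median of their reaction energies, -23.3 kcal/mol, these steps show a median of 32% at the saddle points of the more downhill half and of 37% in the other half: in this class the bonds have come less far at the saddle points of the more downhill steps; this step is of the less downhill half. Beside two other classes computed alike, from the most downhill on, each with its median reaction energy and the median of how far the bonds have come at its saddle points: 118 steps of the kind a 1,3-dipolar cycloaddition of a nitrile oxide to an alkyne: -76.2 kcal/mol, 18%; this step's own class, 657 steps: -23.3 kcal/mol, 34%; 67 steps of the kind a [1,7]-sigmatropic hydrogen shift: -3.7 kcal/mol, 49%. Within 7 points of the median of this step's class: there lie eight of ten or more of its steps, and so much a next step of the class has to allow for; less far the more downhill that next step is. For steps much like this one the more reliable ωB97M-V/def2-TZVP puts the reaction energy about 10 kcal/mol lower than B3LYP-D3(BJ)/def2-SVP does, which would make it about -28 kcal/mol for this step. At ωB97M-V/def2-TZVP the median reaction energy for this step's class would be about -31 kcal/mol in place of -23.3 kcal/mol.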